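Take `CC[C@:6]1(c2ccc(C(C)=O)cc2)[CH2:8][C:3](=O)[O:2]1>>CC[C:6](c1ccc(C(C)=O)cc1)=[O:2].O=[C:3]=[CH2:8]`: two bonds have to break, C8-C6 and O2-C3, and neither product needs a new bond between atoms that were apart in the reactant. Beside those two, C8-C3 rises to a double bond and C6-O2 rises to a double bond. That is every bond of one ring, so I start by drawing that ring out.

The reactant is `CC[C@:6]1(c2ccc(C(C)=O)cc2)[CH2:8][C:3](=O)[O:2]1`. Its ring has four atoms: O2, C3, C8 and C6. O2 is the ring oxygen, joined to C3 on one side and to C6 on the other. C3 carries a carbonyl oxygen outside the ring, so O2 and C3 make up an ester group closed on itself, a lactone. C8 is a methylene between C3 and C6. C6 is the busy corner: it holds O2, C8, an ethyl group and a benzene ring with an acetyl group para to C6. It is also the stereocentre of the reactant as drawn.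

Now read the products. O2 stays on C6, and C6-O2 rises to a double bond, which gives the ketone `CC[C:6](c1ccc(C(C)=O)cc1)=[O:2]`. C6 now has three neighbours, so the stereocentre is gone. The ethyl group, the benzene ring and the acetyl group come through as drawn on the reactant side. The other half of the ring is C3 with its carbonyl oxygen, still attached, and C8. It leaves as ketene, `O=[C:3]=[CH2:8]`, where C8-C3 rises to a double bond. C3 ends up with two double bonds, one to C8 and one to its oxygen.

How high is the pass for this ring to come apart?

Each number in a solvent rests on single points at the gas-phase geometries, in electronic energy at B3LYP-D3(BJ)/def2-SVP, and is set against the gas phase; the barrier is counted from the minimum at the reactant end of the path; up to 0.5 kcal/mol counts as about the same. For this ring opening the calculation finds a barrier of 48.2 kcal/mol in the gas phase. Acetonitrile raises the barrier by 0.1 kcal/mol in the conductor-like model and raises it by 0.5 kcal/mol in SMD: both count as about the same as in the gas phase. Toluene raises the barrier by 0.1 kcal/mol in the conductor-like model and raises it by 0.5 kcal/mol in SMD: both count as about the same as in the gas phase. Between the two solvents in the conductor-like model the barrier differs by 0.0 kcal/mol, which counts as about the same. The charges are IAO charges. The labelled atoms are C6, C8, C3 and O2, the ring atoms of the reactant as drawn: C8-C6 and O2-C3 break, while C8-C3 and C6-O2 each rise to a double bond. Signs aside, the labelled atoms bear 0.16 e more charge at the transition state than at the reactant end of the path. In every 100 steps computed alike whose labelled atoms bear over 0.10 e more charge, signs aside, at the transition state, acetonitrile in the conductor-like model lowers the barrier in 64, raises it in 16 and leaves it about the same in 20: this step belongs to the 20 with about the same barrier; in SMD acetonitrile leaves this step's barrier about the same. With the geometries unchanged, a better level, ωB97M-V/def2-TZVP, gives this step a gas-phase barrier of 55.3 kcal/mol.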